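`C[C:4](C)(C[C-:2]=[NH2+:7])[C:1](=O)O`

Let us start with the bonds. C2-C4 forms, C2-C1 forms, and C4-C1 breaks. We draw the reactant as `C[C:4](C)(C[C-:2]=[NH2+:7])[C:1](=O)O`: C4 holds two methyl groups, a methylene group and the carboxyl carbon C1, and the methylene group links C4 to C2, which is drawn with a negative formal charge next to the positively charged N7. The product is `C[C:4]1(C)C[C:2]1([C:1](=O)O)[NH2:7]`. There the carboxyl group sits on C2, beside the amino group, and C2, C4 and the methylene carbon make a ring of three atoms. At the transition state the reacting atoms C1, C2 and C4 form a ring of three atoms too.

What do we want to know? How high is the climb for this shift of the carboxyl group, and how much time does that climb translate into?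

For the energy we fix our convention: what follows is free energy (low modes after Grimme, 1 M) at ωB97M-V/def2-TZVP on geometries from B3LYP-D3(BJ)/def2-SVP in the gas phase wherever nothing else is named, with each barrier counted from the minimum at the reactant end of the path. For this step the calculation finds a 23.5 kcal/mol barrier in free energy (low modes after Grimme, 1 M) above the minimum at the reactant end of the path at ωB97M-V/def2-TZVP//B3LYP-D3(BJ)/def2-SVP in the gas phase.

Now, what are the two quantities we derive from it? The rate constant is what transition state theory gives for such a barrier at one chosen temperature, for the gas phase. The half-life is the time after which half of the starting molecules are left at that rate constant.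

Transition state theory returns an Eyring rate constant of 3.9 x 10^-1 s-1 at 393 K (120 °C), from the free energy (low modes after Grimme, 1 M) barrier carried to that temperature. This yields a half-life of 1.8 s at 393 K (120 °C), from the free energy (low modes after Grimme, 1 M) barrier carried to that temperature. That is a time counted in seconds. We also obtain a temperature of 38 °C at which the half-life comes to one hour.

We keep one caution on the board beside these figures.

None of these times is sharper than the barrier behind it, and a barrier at this level may be off by 3 to 5 kcal/mol, which at room temperature is a factor of about 160 to 4,600 in rate.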